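`FC(F)(F)[C:8]#[N+:2][O-:9].C[C:1](C)=[CH:5]C=O`

The ring of atoms in which the bonds change has five members: C8, N2 and O9 of `FC(F)(F)[C:8]#[N+:2][O-:9]`, and C1 and C5 of `C[C:1](C)=[CH:5]C=O`. In the nitrile oxide, C8 bears the trifluoromethyl group and is drawn with a triple bond to N2, which holds a formal positive charge; O9, at the other end of the three-atom unit, holds the formal negative charge. In the enal, C1 bears two methyl groups and is doubly bonded to C5, which bears one hydrogen and the aldehyde group. The product is `C[C:1]1(C)[O:9][N:2]=[C:8](C(F)(F)F)[C@@H:5]1C=O`, a five-membered heterocycle.

Reading the drawn structures side by side gives the list of changes. C8-C5 forms and O9-C1 forms, and these two new bonds close the ring. C8-N2 drops to a double bond. C5-C1 drops to a single bond. The formal charges on N2 and O9 are gone in the product, and C5 becomes a stereocentre that carries the aldehyde group next to the quaternary carbon C1. The whole reaction is written `FC(F)(F)[C:8]#[N+:2][O-:9].C[C:1](C)=[CH:5]C=O>>C[C:1]1(C)[O:9][N:2]=[C:8](C(F)(F)F)[C@@H:5]1C=O`. In the transition state, the aldehyde carbonyl group is s-cis to the reacting C5-C1 double bond.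

Several things remain open after this reading. How high is the barrier? Where on the path does the transition state lie? Do the bond changes come in one stage or in several? How long are C8-C5 and O9-C1 at chosen points of the path, and what is the energy there?

Two conventions are needed for what follows. For the energies, barriers are counted from the complex of the two partners; unless something else is named they are given in electronic energy, in the gas phase, at B3LYP-D3(BJ)/def2-SVP. For the bonding, charges are IAO charges and bond orders are Wiberg bond orders in the IAO basis.

The walk along the path starts at the reactant end, and the things to look at there are the two gaps between the partners, one between the carbon end of the nitrile oxide and C5, the other between its oxygen end and C1. In the calculation, at 2% of the stretch of the path in which the bonds change the electronic energy at B3LYP-D3(BJ)/def2-SVP in the gas phase is 8.6 kcal/mol above the complex of the two partners, with C8-C5 at 2.57 Å (bond order 0.05), O9-C1 at 2.65 Å (0.05).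

The next thing to settle is the position of the saddle point on this scale. The computed path shows that the transition state lies at 29% of the stretch of the path in which the bonds change. Judged by how far the bond changes have come, the transition state is early. As for the course of the changes, along the path the bonds change in one stage.

Beyond the saddle point the same two contacts are worth a second look, now on the product side of the summit, with attention to both lengths, both bond orders and the energy. Here at 48% of the stretch of the path in which the bonds change the electronic energy at B3LYP-D3(BJ)/def2-SVP in the gas phase is 9.2 kcal/mol above the complex of the two partners, with C8-C5 at 2.01 Å (bond order 0.54), O9-C1 at 2.20 Å (0.37).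

For each new bond there is also a single marker of its progress. C8-C5 reaches half of its change at 45% of the stretch of the path in which the bonds change. O9-C1 reaches half of its change at 55% of that stretch.

What is left is the height of the summit itself. The path has a barrier in electronic energy above the complex of the two partners at B3LYP-D3(BJ)/def2-SVP in the gas phase that comes to 13.8 kcal/mol. A single-point energy on the same geometries yields a barrier in electronic energy above the complex of the two partners at ωB97M-V/def2-TZVP//B3LYP-D3(BJ)/def2-SVP in the gas phase that comes to 15.5 kcal/mol.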